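In `C[B:9](C)[CH2:4]/[CH:6]=[CH:1]/OC(F)(F)F` the boron atom B9 carries two methyl groups and the methylene carbon C4, and C4 is bonded to C6, a carbon with one hydrogen. C6 is joined by a double bond to C1, which holds one hydrogen and, through oxygen, a trifluoromethoxy group; C4 and that oxygen are drawn trans across the double bond. The product is `C[B:9](C)[C@H:1](OC(F)(F)F)[CH:6]=[CH2:4]`. The step drawn here, read from left to right, is a 1,3-borotropic shift of an allylboron compound.

Both molecules are neutral and have one formula, so the two sides are isomers. On the product side B9-C1 is the new bond, and B9-C4 is gone. Boron passes from C4 to C1, the carbon that bears the trifluoromethoxy group, and these two substituents share one carbon in the product. C4-C6 rises to a double bond and C6-C1 drops to a single bond. C4, bonded to boron in the reactant, is the terminal methylene of a vinyl group in the product, and the inner carbon of that group, C6, is attached to C1. C1 now bears four different substituents: boron, oxygen, C6 and hydrogen. It is a stereocentre, drawn with one defined configuration, and the reactant has no stereocentre.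

By reaction energy is meant the difference between the reactant and the product, each at its lowest located minimum; the energies are electronic, in the gas phase; both levels are run on one set of geometries, from B3LYP-D3(BJ)/def2-SVP. For this step the calculation gives a reaction energy of 1.9 kcal/mol at B3LYP/def2-SVP and of 0.4 kcal/mol at B3LYP-D3(BJ)/def2-SVP: a shift of -1.5 kcal/mol. In this class, with 211 steps counted, shifts run from -2.9 kcal/mol to -0.8 kcal/mol in eight cases of ten, with a median of -1.9 kcal/mol; this step is among those counted and lies inside that span. For a further step of this class, the estimate of the reaction energy at B3LYP-D3(BJ)/def2-SVP is the value at B3LYP/def2-SVP less 1.9 kcal/mol, allowing 1.1 kcal/mol, that span's farthest reach from its median; it is the shift's spread that the margin measures: how near either level comes to the true value is another matter. Applied to this step, the rule turns 1.9 kcal/mol into 0.0 kcal/mol (less 1.9 kcal/mol); the calculation at B3LYP-D3(BJ)/def2-SVP has 0.4 kcal/mol; 0.4 kcal/mol apart, inside the margin.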